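Which bonds have to be made and broken to get from the left side to the right side of `C[C:4]1=[C:5](c2ccco2)[CH2:7]O[CH2:1]1>>C[c:4]1[c:5](-c2ccco2)[cH:7]o[cH:1]1.[H][H]`?

As drawn, from left to right, this step is a loss of dihydrogen from a five-membered ring (a 1,4-elimination across the ring).

One bond is new: H7-H1 forms. Two bonds break to supply its hydrogens, H7-C7 and C1-H1. The molecule on the left is a dihydrofuran, with a ring made of C1, C7, C4, C5 and one oxygen. That oxygen is joined to both C1 and C7, while C1 is also bonded to C4 and C7 to C5. C1 and C7 are methylene carbons, and one hydrogen of each pair reacts: H7 on C7 and H1 on C1. C4 carries a methyl group. C5 carries a furyl group, attached through the carbon beside that group's oxygen. On the right stand two molecules. One is dihydrogen, built from H7 and H1. The other is a methylfuran bearing the furyl group, that is, two furan rings joined by a single bond, with one hydrogen each on C1 and C7. Within the ring, C7-C5 rises to a double bond, C4-C1 rises to a double bond, and C5-C4 drops to a single bond.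

Both levels are run on one set of geometries, from B3LYP-D3(BJ)/def2-SVP; each reaction energy is taken between the separate, relaxed molecules of the two sides; electronic energies in the gas phase are used throughout. This step's reaction energy is 13.9 kcal/mol at B3LYP/def2-SVP and 15.3 kcal/mol at B3LYP-D3(BJ)/def2-SVP: the reaction energy shifts by +1.4 kcal/mol. Among the 210 steps counted for this class, the median shift is +1.7 kcal/mol, with eight of ten between +1.4 kcal/mol and +2.1 kcal/mol; this step is among those counted and lies at the lower end of that span. With a further step of this class in hand, the estimate of the reaction energy at B3LYP-D3(BJ)/def2-SVP is the value at B3LYP/def2-SVP plus 1.7 kcal/mol, allowing 0.4 kcal/mol, that span's farthest reach from its median; such a margin covers the move from one level to the other and says nothing of the error left at the second. Applied to this step, the rule turns 13.9 kcal/mol into 15.6 kcal/mol (plus 1.7 kcal/mol); the calculation at B3LYP-D3(BJ)/def2-SVP has 15.3 kcal/mol, 0.3 kcal/mol away, inside the margin.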